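`[CH2:2]=[N+:6]=[N-:4].CS(=O)(=O)/[CH:7]=[CH:9]/C`

Two bonds have to be made: C2-C9 forms between the methylene carbon of `[CH2:2]=[N+:6]=[N-:4]` and the methyl-bearing alkene carbon of `CS(=O)(=O)/[CH:7]=[CH:9]/C`, and N4-C7 forms between the terminal nitrogen and the alkene carbon that carries the methylsulfonyl group. No bond is broken outright. C9-C7 drops to a single bond, and C2-N6 drops to a single bond as well. The result is `CS(=O)(=O)[C@@H:7]1[N:4]=[N:6][CH2:2][C@H:9]1C`, a ring of five atoms as drawn, in which N6 and N4 keep a double bond between them.

The reacting atoms are C2, N6, N4, C7 and C9, and at the transition state they form a ring of five atoms. Three things are open. Where do the atoms stand at the two ends of the stretch in which the bonds change? Where on that stretch does the transition state lie, and how high is it? And do the bonds change in one go or in separate stages?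

Two conventions come before any number. For the energies, unless something else is named, an energy here is an electronic energy at B3LYP-D3(BJ)/def2-SVP in the gas phase, and a barrier is counted from the complex of the two partners. For the bonds, the bond orders are of Wiberg's kind, in the IAO basis.

Start at the reactant end, and look at the two gaps that the new bonds have to close. In the calculation, at 1% of the stretch of the path in which the bonds change the electronic energy at B3LYP-D3(BJ)/def2-SVP in the gas phase is 7.8 kcal/mol above the complex of the two partners, with C2-C9 at 2.69 Å (bond order 0.06), N4-C7 at 2.74 Å (0.04).

How does the path run from there: is there a pause on the way, with one bond made and the other still open? Along the path the bonds change in one stage.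

The next thing to look for is the place where each new bond passes the middle of its own change. For the carbon-carbon contact, C2-C9 reaches half of its change at 42% of the stretch of the path in which the bonds change. For the nitrogen-carbon contact, N4-C7 reaches half of its change at 56% of that stretch.

Where does the top of the path stand against these marks? On the computed path the transition state comes at 36% of that stretch. As a verdict on its character, judged by how far the bond changes have come, the transition state is early.

How high is that top? The path's own level yields a barrier of 16.3 kcal/mol in electronic energy above the complex of the two partners at B3LYP-D3(BJ)/def2-SVP in the gas phase. A single-point energy on the same geometries puts beside it a barrier of 18.0 kcal/mol in electronic energy above the complex of the two partners at ωB97M-V/def2-TZVP//B3LYP-D3(BJ)/def2-SVP in the gas phase.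

What remains is the product end. The things to look at there are again the two contacts that now belong to the ring, and the energy of the system against the starting complex. Close to the end of the stretch, at 97% of the stretch of the path in which the bonds change the electronic energy at B3LYP-D3(BJ)/def2-SVP in the gas phase is 20.1 kcal/mol below the complex of the two partners, with C2-C9 at 1.56 Å (bond order 0.96), N4-C7 at 1.67 Å (0.88).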